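Take this step, `Fc1c(F)c(F)c([C:1]([CH:6]=[C:2]=[O:10])=[O:7])c(F)c1F.C[C:4]#[CH:8]>>C[c:4]1[c:2](=[O:10])[cH:6][c:1](-c2c(F)c(F)c(F)c(F)c2F)[o:7][cH:8]1`, and begin with the bonds that have to be made and broken. O7-C8 and C2-C4 are the two new bonds, and no bond breaks outright. Which atoms are these? O7 is the ketone oxygen on C1, and C2 is the ketene carbon that carries O10. On the alkyne, C8 is the end with the hydrogen and C4 is the end with the methyl group. What else must change in the drawing? O7-C1 drops to a single bond, C6-C2 drops to a single bond, and C1-C6 rises to a double bond. C8-C4 is triple in the alkyne and double in the product. The pentafluorophenyl group stays on C1. The product is a six-membered ring that holds one ring oxygen. The step drawn here, read from left to right, is a [4+2] cycloaddition of an alpha-oxoketene with an alkyne to a 4H-pyran-4-one.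

Where do the structures come from? The saddle point and the minima on both sides were optimised at B3LYP-D3(BJ)/def2-SVP, in gas phase, and every other level you meet today is a single point on those geometries. That leaves you with open questions. How high is the barrier at each level? What is the reaction energy at each level? And how large is each shift against the geometry's own level?

Barriers are counted from the separated molecules; unless something else is named they are given in electronic energy, in the gas phase, at B3LYP-D3(BJ)/def2-SVP. How high does the saddle point stand over the two reactants? The calculation arrives at a barrier in electronic energy above the separated molecules at B3LYP-D3(BJ)/def2-SVP in the gas phase that comes to 15.6 kcal/mol. Now keep the structures and change the level. One single point yields a barrier in electronic energy above the separated molecules at B3LYP/6-31G(d)//B3LYP-D3(BJ)/def2-SVP in the gas phase that comes to 19.9 kcal/mol. A second single point yields a barrier in electronic energy above the separated molecules at ωB97X-D/6-311+G(d,p)//B3LYP-D3(BJ)/def2-SVP in the gas phase that comes to 23.0 kcal/mol.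

What about the two ends of the reaction, with the saddle point left aside? Here you start from a -62.9 kcal/mol reaction energy in electronic energy between the separate, relaxed molecules of the two sides at B3LYP-D3(BJ)/def2-SVP in the gas phase. Next stands a -58.0 kcal/mol reaction energy in electronic energy between the separate, relaxed molecules of the two sides at B3LYP/6-31G(d)//B3LYP-D3(BJ)/def2-SVP in the gas phase. Then comes a -56.8 kcal/mol reaction energy in electronic energy between the separate, relaxed molecules of the two sides at ωB97X-D/6-311+G(d,p)//B3LYP-D3(BJ)/def2-SVP in the gas phase.

Now return to the barrier and set each single point against the geometry's own level. Which way does each shift go, and how large is it? In electronic energy in the gas phase, the change from B3LYP-D3(BJ)/def2-SVP to B3LYP/6-31G(d)//B3LYP-D3(BJ)/def2-SVP raises the barrier, counted from the separated molecules, by 4.3 kcal/mol. For the second single point, in electronic energy in the gas phase, the change from B3LYP-D3(BJ)/def2-SVP to ωB97X-D/6-311+G(d,p)//B3LYP-D3(BJ)/def2-SVP raises the barrier, counted from the separated molecules, by 7.4 kcal/mol.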